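What does anyone have before a calculation? The forecaster had the structures, the bonds that change, the level and the medium, and it had no number from the calculation. The step as drawn is `COC(=O)[c:6]1c(=O)o[cH:8][cH:2][cH:7]1.C[C:3](C(F)(F)F)=[CH2:1]>>COC(=O)[C@:6]12C(=O)O[C@H:8]([CH:2]=[CH:7]1)[C@@:3](C)(C(F)(F)F)[CH2:1]2`. As drawn, from left to right, this step is a Diels-Alder reaction of a 2-pyrone with an alkene. Partner A is `COC(=O)[c:6]1[cH:7][cH:2][cH:8]oc1=O`, which bears C2, C6, C7 and C8, and partner B is `[CH2:1]=[C:3](C)C(F)(F)F`, which bears C1 and C3.

The drawings alone settle a good deal. C6 carries the ester group, C8 stands beside the ring oxygen, C3 carries a methyl and a trifluoromethyl group, and C1 is a methylene end. Two bonds form, C6-C1 and C8-C3. The product is drawn with a double bond at C7-C2 and a single bond at C1-C3. The drawings hold no energy and no distance, and those are what the forecaster had to reason toward.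

The forecaster reasoned that two molecules becoming one would be costly in free energy. It also reasoned that partner A would have to sacrifice stabilisation. The forecaster expected the ester on C6 to make that ring somewhat more reactive toward the alkene. On the distances, the forecaster mistook C6 for the most electrophilic diene terminus, which in this pyrone is C8, and reasoned that C1 would be the more electron-rich end of the alkene. It concluded that C6-C1 should be the shorter contact. The forecaster argued that the groups on C3 and the ring oxygen beside C8 would hinder the approach of C8 and C3. It inferred that the transition state should be clearly unequal, with C8-C3 still open. The forecaster concluded that averaging the two bonds would make the transition state central.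

Each of these claims needs its own test, and every test needs a stated footing. For what comes now, energies are given in free energy (low modes after Grimme, 1 atm) at ωB97M-V/def2-TZVP//B3LYP-D3(BJ)/def2-SVP in the gas phase, unless something else is named, and a barrier is counted from the separated molecules. How do the two ends of the step compare? The calculation gives a -10.5 kcal/mol reaction energy in free energy (low modes after Grimme, 1 atm) between the separate, relaxed molecules of the two sides at ωB97M-V/def2-TZVP//B3LYP-D3(BJ)/def2-SVP in the gas phase.

That leaves the height of the climb between those ends. Electronic energy alone yields a 16.2 kcal/mol barrier in electronic energy above the separated molecules at B3LYP-D3(BJ)/def2-SVP in the gas phase. The free-energy figure comes out as a 37.5 kcal/mol barrier in free energy (low modes after Grimme, 1 atm) above the separated molecules at ωB97M-V/def2-TZVP//B3LYP-D3(BJ)/def2-SVP in the gas phase. The blind forecast of 31.0 kcal/mol for the barrier in free energy (low modes after Grimme, 1 atm) above the separated molecules at ωB97M-V/def2-TZVP//B3LYP-D3(BJ)/def2-SVP in the gas phase came out 6.5 kcal/mol too low.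

Where do the atoms stand at the top? The optimised structure has C6-C1 measuring 2.21 Å at the transition state, and the forecast of 2.15 Å for C6-C1 came out 0.06 Å too short, which counts as a hit. The other new bond shows C8-C3 measuring 2.20 Å, and the forecast of 2.55 Å for C8-C3 came out 0.35 Å too long. For scale, the path closes with C6-C1 measuring 1.56 Å at the product end of the path and C8-C3 measuring 1.56 Å.

Reaching that geometry has a price, and each partner pays its own. The electronic distortion energy of partner A at B3LYP-D3(BJ)/def2-SVP in the gas phase, 22.3 kcal/mol, is larger than that of partner B, 15.1 kcal/mol. And between the distorted partners? The calculation finds an electronic interaction energy of -21.1 kcal/mol between the two distorted partners at the transition state at B3LYP-D3(BJ)/def2-SVP in the gas phase. Which pair of frontier orbitals lies closer? The gap from the HOMO of partner A to the LUMO of partner B at B3LYP-D3(BJ)/def2-SVP, 6.4 eV, is larger than the gap from the HOMO of partner B to the LUMO of partner A at B3LYP-D3(BJ)/def2-SVP, 5.4 eV.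

Lengths alone leave open how much bonding has changed, and that needs a measure of its own. Here, bond orders are Wiberg bond orders in the IAO basis and charges are IAO charges, at B3LYP-D3(BJ)/def2-SVP. The new contacts carry a C6-C1 bond order of 0.38 at the transition state and a C8-C3 bond order of 0.37. Inside partner A the ring bonds stand at a C7-C2 bond order of 1.52, a C6-C7 bond order of 1.30 and a C2-C8 bond order of 1.32. Partner B keeps a C1-C3 bond order of 1.43.

Does the path pause anywhere? The path runs in one stage. How do the two new bonds compare in progress? C6-C1 and C8-C3 are about equally far along at the transition state. How far has the step come at its top? The two forming bonds have made 40% of their change in bond order on average at the transition state. The blind forecast that the transition state would be central does not hold: the transition state is early.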